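Let us start at the board with what changes. In `[H]/N=C(\[C:7](N)=[C:8](O)O)[NH2:9]` the amino nitrogen N9 hangs on the amidine carbon, and that carbon is joined to C7, which is drawn with a double bond to C8. C8 carries two hydroxyl groups, C7 an amino group. In the product `[H]/N=C1\[C-:7](N)[C:8](O)(O)[NH2+:9]1` N9 is bonded to C8, so a ring of four atoms closes: N9, the amidine carbon, C7 and C8. The drawing puts a positive formal charge on N9 and a negative one on C7. We write it down as two events: C8-N9 forms, and C8-C7 drops to a single bond. Nothing breaks. The reacting atoms at the saddle point form that same ring of four atoms. Which other reactions change the same bonds, and what do they tell us before we look at our own case?

The class is defined by the bonds that form and change their bond order (C8-N9 forms, and C8-C7 changes its bond order), by one reactant molecule and by the RGD1 data set, computed anew at B3LYP-D3(BJ)/def2-SVP; nothing else is shared by rule. The numbers of the class are counted over 33 of the reactions of this class from the RGD1 data set that we have computed anew, drawn by lot, each with a path of our own that joins its two ends.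

We take geometry before energy. How far apart are the two atoms of the new bond when such a ring closure reaches its saddle point? Over the sampled reactions we find a median C8-N9 length of 1.84 Å at the transition states of the class, and at the upper end a 90th-percentile C8-N9 length of 1.94 Å. Now we turn that into a number for our own molecule and check it against the optimised saddle point, where we have C8-N9 at 1.94 Å at the transition state. As for the comparison, the class card's estimate of 1.84 Å for C8-N9 at the transition state, made without this reaction, came out 0.10 Å too short. Where along the path does this geometry lie? In our calculation the transition state is central.

Now the energies, and a word on bookkeeping so that we read the numbers the same way: barriers are counted from the minimum at the reactant end of the path; unless something else is named they are given in electronic energy, in the gas phase, at ωB97M-V/def2-TZVP//B3LYP-D3(BJ)/def2-SVP.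

What does a closure of this sort cost? The anchor we write on the board is a median barrier of the class of 62.9 kcal/mol in electronic energy above the minimum at the reactant end of the path. Toward the bottom of the distribution stands a 10th-percentile barrier of the class of 50.2 kcal/mol. What do the products give back? On that side the sampled reactions show a median reaction energy of the class of 52.7 kcal/mol in electronic energy.

How good is a median as a forecast for one molecule? We can test it inside the sample itself, which yields a mean absolute error of 12.5 kcal/mol for the card's own estimate of the barrier in electronic energy (the median of the other members), each member left out in turn. Counted another way, for 9% of the members the left-out estimate lies within two kcal/mol of the calculated barrier.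

With that in mind we come to our own reaction: the class card's estimate of 64.0 kcal/mol for the barrier in electronic energy above the minimum at the reactant end of the path at ωB97M-V/def2-TZVP//B3LYP-D3(BJ)/def2-SVP in the gas phase, made without this reaction, came out 14.6 kcal/mol too high. What stands behind that comparison is the computed path itself. For the charge-separated ring at its end we obtain a reaction energy of 44.6 kcal/mol in electronic energy between the minima at the two ends of the path at ωB97M-V/def2-TZVP//B3LYP-D3(BJ)/def2-SVP in the gas phase. And for the climb to the saddle point our calculation gives a 49.4 kcal/mol barrier in electronic energy above the minimum at the reactant end of the path at ωB97M-V/def2-TZVP//B3LYP-D3(BJ)/def2-SVP in the gas phase.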